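What the forecaster could see: the two structures, the list of bonds that change, the level, the medium and the question asked. What it could not see: any number from the calculation. So start from the drawings, as it had to.

Partner A is `[CH3:6][C:4](=O)O`, which bears C4 and C6, and partner B is `[CH2:1]=[C:9](O)O`, which bears C1 and C9. In partner A, C4 is the carboxyl carbon and carries the methyl carbon C6. In partner B, C1 is the methylene end of a double bond to C9, and C9 carries two hydroxyl groups. In the product, C1 is joined to C4, C6 is joined to C9, and C4 has let go of C6. As a list of changes: C1-C4 forms, C9-C6 forms, C6-C4 breaks, and C9-C1 drops to a single bond. The reacting atoms C1, C4, C6 and C9 make a ring of four atoms at the transition state.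

The forecaster pictured this as a methyl group migrating across the forming C1-C4 bond. It reasoned that a saturated alkyl group would have no lone pair and no pi system to carry it. The forecaster argued that the orbitals would disfavour such a four-centre migration. It expected long, weak partial bonds on both sides of the methyl carbon, with nothing in either partner to stabilise them. The forecaster concluded that this motion would decide the height of the barrier and that the barrier would lie beyond thermal reach.

The forecaster reasoned that the two hydroxyl groups on C9 would make C1 nucleophilic and that the carbonyl oxygen would make C4 electrophilic. It concluded that C1-C4 should be the most natural contact of the motion. The methyl carbon was expected to sit between C4 and C9, and C6-C4 should be stretched past a normal single bond yet unbroken. The forecaster judged that the making of C1-C4 would have come about as far as the breaking of C6-C4, and it concluded that the transition state should be central.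

Now the calculation. What follows is electronic energy at ωB97M-V/def2-TZVP on geometries from B3LYP-D3(BJ)/def2-SVP in the gas phase wherever nothing else is named, with each barrier counted from the complex of the two partners. The path has a single stage, and the saddle point carries a single imaginary frequency of 809i cm-1. For the overall change the calculation has a reaction energy of -25.8 kcal/mol in electronic energy between the minima at the two ends of the path at ωB97M-V/def2-TZVP//B3LYP-D3(BJ)/def2-SVP in the gas phase. The climb itself comes out as a barrier in electronic energy above the complex of the two partners at ωB97M-V/def2-TZVP//B3LYP-D3(BJ)/def2-SVP in the gas phase that comes to 75.1 kcal/mol. The blind forecast of 66.0 kcal/mol for the barrier in electronic energy above the complex of the two partners at ωB97M-V/def2-TZVP//B3LYP-D3(BJ)/def2-SVP in the gas phase lies 9.1 kcal/mol under the calculated value.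

On to the ring geometry, bond by bond. The contact between the methylene end and the carboxyl carbon shows C1-C4 at 1.58 Å at the transition state, next to C1-C4 at 1.51 Å at the product end of the path. The blind forecast of 2.05 Å for C1-C4 at the transition state is 0.47 Å longer than the calculated value. The bond to the leaving methyl carbon starts from C6-C4 at 1.51 Å at the reactant end of the path and stands at C6-C4 at 1.89 Å at the transition state. The forecast of 2.10 Å for C6-C4 is 0.21 Å longer than the calculated value. The contact between the methyl carbon and C9 comes in at C9-C6 at 2.38 Å, and the path ends with C9-C6 at 1.53 Å at the product end of the path.

Distances done. Bond orders and charges next: the charges are IAO charges and the bond orders are of Wiberg's kind, in the IAO basis, at B3LYP-D3(BJ)/def2-SVP. The three ring bonds that change carry C1-C4 with a bond order of 0.83 at the transition state, C6-C4 with a bond order of 0.57 and C9-C6 with a bond order of 0.17. Beside them, the drawn double bond has C9-C1 with a bond order of 1.04. For the methyl carbon the optimised structures give a charge of -0.44 e on C6 at the reactant end of the path and a charge of -0.56 e on C6 at the transition state. The carboxyl carbon shows a charge of 0.54 e on C4 at the reactant end of the path and a charge of 0.49 e on C4 at the transition state. The methylene end has a charge of -0.41 e on C1 at the reactant end of the path and a charge of -0.32 e on C1 at the transition state. The dihydroxy carbon carries a charge of 0.38 e on C9 at the reactant end of the path and a charge of 0.55 e on C9 at the transition state.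

The imaginary mode is another view of the motion. C6-C4 makes up 65% of the stretching of the three forming and breaking bonds in the imaginary mode. Then come the other two: C9-C6 makes up 22% of the stretching of the three forming and breaking bonds in the imaginary mode, and C1-C4 makes up 13% of the stretching of the three forming and breaking bonds in the imaginary mode.

Last question: how far along is each bond at the saddle point? C1-C4 has made 84% of its change in bond order at the transition state, and C6-C4 has made 42% of its change in bond order. The making of C1-C4 has thus come further than the breaking of C6-C4, whereas the forecaster had expected them to be about level. C9-C6 has made 17% of its change in bond order. On average the three forming and breaking bonds stand at 48% of their change in bond order. The blind forecast that the transition state would be central holds: the transition state is central.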